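`C[S@@:6](=[O:2])[C:3]1(c2c(F)c(F)c(F)c(F)c2F)CC[CH2:1]1>>C[S:6][OH:2].Fc1c(F)c(F)c([C:3]2=[CH:1]CC2)c(F)c1F`

`C[S@@:6](=[O:2])[C:3]1(c2ccc(C#N)cc2)CC[CH2:1]1>>C[S:6][OH:2].N#Cc1ccc([C:3]2=[CH:1]CC2)cc1`

Read from left to right, both reactions drawn here are of one class: each is a sulfoxide syn elimination.

The pentafluorophenyl member and the 4-cyanophenyl member differ in one thing: the aryl group on C3. In the pentafluorophenyl member that aryl ring carries fluorine on all five of its open positions. In the 4-cyanophenyl member it carries a cyano group opposite the point of attachment and hydrogen on the other four positions. Everything else in the two starting molecules is drawn alike, the configuration at sulfur included. Each molecule is a sulfoxide built on a cyclobutane, a ring of four carbons. C3 is the ring carbon that holds the sulfur S6, and S6 also carries a methyl group and the oxygen O2. C1 is a ring methylene bonded directly to C3, and H1 is one of its two hydrogens. The bond changes are the same in both members: H1-O2 forms, H1-C1 breaks and C3-S6 breaks. C1-C3 rises to a double bond, and S6-O2 drops to a single bond. The varied aryl group sits directly on C3, an atom that loses a bond. The sulfur fragment ends up as methanesulfenic acid, with S6 bonded to the methyl carbon and to O2, and O2 bonded to the former H1. The other product is a cyclobutene that keeps the aryl group on C3, pentafluorophenyl in one member and 4-cyanophenyl in the other.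

A gap is called only where it is larger than 1.0 kcal/mol; either member's barrier starts from the reactant at its lowest located minimum; electronic energy and the gas phase apply to every barrier here; one set of geometries, from B3LYP-D3(BJ)/def2-SVP, serves both levels.

At B3LYP-D3(BJ)/def2-SVP the calculation gives 23.5 kcal/mol for the pentafluorophenyl member and 21.7 kcal/mol for the 4-cyanophenyl member: the two lie 1.8 kcal/mol apart, and the 4-cyanophenyl member has the lower barrier.

The pentafluorophenyl member comes to a barrier of 29.4 kcal/mol at B3LYP-D3(BJ)/def2-TZVP, the 4-cyanophenyl member to one of 28.7 kcal/mol; at 0.7 kcal/mol apart the two are too close to call.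

The barriers move by +5.9 kcal/mol for the pentafluorophenyl member and by +7.0 kcal/mol for the 4-cyanophenyl member between B3LYP-D3(BJ)/def2-SVP and B3LYP-D3(BJ)/def2-TZVP; taken as the 4-cyanophenyl member's barrier less the pentafluorophenyl member's, the gap is -1.8 kcal/mol at B3LYP-D3(BJ)/def2-SVP and -0.7 kcal/mol at B3LYP-D3(BJ)/def2-TZVP, a move of 1.1 kcal/mol.

For the 86 pairs counted in this class, which 83 reactions make up, a barrier's move has a median size of 6.2 kcal/mol, a gap's move one of 0.7 kcal/mol, and eight of ten gaps move by no more than 1.4 kcal/mol; the order that is called at B3LYP-D3(BJ)/def2-SVP, in 66 pairs, stands at B3LYP-D3(BJ)/def2-TZVP in 60, is turned round in none and is too close to call in 6; this pair is one of those counted.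

With a further pair of the class in view, carry the gap over from B3LYP-D3(BJ)/def2-SVP to B3LYP-D3(BJ)/def2-TZVP unchanged and allow 1.4 kcal/mol, which covers eight cases of ten; a single barrier is another matter: its median move, 6.2 kcal/mol, is at least twice the gap's, 0.7 kcal/mol; the 1.4 kcal/mol comes from the spread of the gaps' moves and says nothing of the error of either level.

For this pair the gap's move is 1.1 kcal/mol: within the 1.4 kcal/mol that covers eight cases of ten; the 4-cyanophenyl member has the lower barrier at B3LYP-D3(BJ)/def2-SVP; at B3LYP-D3(BJ)/def2-TZVP the two are too close to call.

How often such an estimate holds was counted on some computed cases of the class; for further cases it may hold less often.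

B3LYP-D3(BJ)/def2-TZVP puts the barriers too low: on the same geometries ωB97M-V/def2-TZVP gives 38.0 kcal/mol for the pentafluorophenyl member and 37.1 kcal/mol for the 4-cyanophenyl member.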